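What sits on the reacting atoms? The reaction as drawn is `C[Si](C)(C)/[CH:8]=[CH:2]/[CH:1]=[CH2:4].FC[CH:7]=[O:3]>>C[Si](C)(C)[C@@H:8]1[CH:2]=[CH:1][CH2:4][O:3][C@H:7]1CF`. The trimethylsilyl group stands on C8, at one end of the four-carbon chain, and C4 at the other end is a bare methylene. The aldehyde carbon C7 bears the fluoromethyl group, and O3 bears nothing further. As drawn, from left to right, this step is a hetero-Diels-Alder reaction of a diene with a heterodienophile. C8-C7 and C4-O3 form, C7-O3, C8-C2 and C1-C4 drop to single bonds, and C2-C1 rises to a double bond, so two new bonds close a six-membered ring.

What should such a step cost, judged from the structures alone? The forecaster reasoned that a carbonyl is a poor dienophile next to an alkene. It reasoned that the fluoromethyl group should help the diene engage the aldehyde. It expected the silyl group to raise the diene's filled orbital and also to hinder the approach of the aldehyde. For the far end of the path, the forecaster reasoned that trading two pi bonds for two sigma bonds and a ring should release energy. It expected less release than in an all-carbon case, and it thought the silicon-bearing carbon would give some of that back.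

Which barrier, then, has to be pinned down? To fix the terms, here the level is ωB97M-V/def2-TZVP//B3LYP-D3(BJ)/def2-SVP in the gas phase, energies are told in electronic energy and a barrier is measured from the separated molecules, save where something else is named. This step's numbers are for its exo transition state. The calculation finds a barrier that comes to 24.9 kcal/mol in electronic energy above the separated molecules at ωB97M-V/def2-TZVP//B3LYP-D3(BJ)/def2-SVP in the gas phase. The blind forecast of 27.0 kcal/mol for the barrier in electronic energy above the separated molecules at ωB97M-V/def2-TZVP//B3LYP-D3(BJ)/def2-SVP in the gas phase turned out 2.1 kcal/mol too high.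

Can a bare electronic energy be trusted as the whole answer? Vibration at its zero point enters with a barrier that comes to 27.7 kcal/mol in electronic energy with zero-point energy above the separated molecules at ωB97M-V/def2-TZVP//B3LYP-D3(BJ)/def2-SVP in the gas phase. Thermal terms bring a barrier that comes to 26.4 kcal/mol in enthalpy above the separated molecules at ωB97M-V/def2-TZVP//B3LYP-D3(BJ)/def2-SVP in the gas phase. The free energy of activation is the difference in Gibbs free energy between the saddle point and the starting point, the quantity that enters the rate constant. The harmonic treatment yields a barrier that comes to 42.3 kcal/mol in free energy (harmonic, 1 atm) above the separated molecules at ωB97M-V/def2-TZVP//B3LYP-D3(BJ)/def2-SVP in the gas phase. What of the soft vibrations? Their separate treatment yields a barrier that comes to 42.3 kcal/mol in free energy (low modes after Grimme, 1 atm) above the separated molecules at ωB97M-V/def2-TZVP//B3LYP-D3(BJ)/def2-SVP in the gas phase. The standard state remains open, and the harmonic count brings a barrier that comes to 40.5 kcal/mol in free energy (harmonic, 1 M) above the separated molecules at ωB97M-V/def2-TZVP//B3LYP-D3(BJ)/def2-SVP in the gas phase. The same change on the other treatment brings a barrier that comes to 40.4 kcal/mol in free energy (low modes after Grimme, 1 M) above the separated molecules at ωB97M-V/def2-TZVP//B3LYP-D3(BJ)/def2-SVP in the gas phase.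

From where should the count begin? Two partners can meet in a complex, and that minimum is a starting point of its own. Counted from there, the calculation shows a barrier that comes to 27.6 kcal/mol in electronic energy above the complex of the two partners at ωB97M-V/def2-TZVP//B3LYP-D3(BJ)/def2-SVP in the gas phase. The free-energy count from the same minimum shows a barrier that comes to 32.0 kcal/mol in free energy (low modes after Grimme, 1 atm) above the complex of the two partners at ωB97M-V/def2-TZVP//B3LYP-D3(BJ)/def2-SVP in the gas phase.

Where does the step lead? The path has a reaction energy of -24.6 kcal/mol in electronic energy between the minima at the two ends of the path at ωB97M-V/def2-TZVP//B3LYP-D3(BJ)/def2-SVP in the gas phase. The geometry level has a reaction energy of -23.8 kcal/mol in electronic energy between the minima at the two ends of the path at B3LYP-D3(BJ)/def2-SVP in the gas phase. The two sides have a reaction energy of -27.9 kcal/mol in electronic energy between the separate, relaxed molecules of the two sides at ωB97M-V/def2-TZVP//B3LYP-D3(BJ)/def2-SVP in the gas phase. The blind forecast of -18.0 kcal/mol for the reaction energy in electronic energy between the separate, relaxed molecules of the two sides at ωB97M-V/def2-TZVP//B3LYP-D3(BJ)/def2-SVP in the gas phase turned out 9.9 kcal/mol too high.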